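`C/[N+:1]([CH2-:8])=[CH:7]/C#N.C[CH:9]=[CH2:3]`

What does the exchange of one group on the alkene do to the barrier of this ring-forming step, and what differs at its transition state?

The single change is the group on C9: methyl in `C=CC`, dimethylcarbamoyl in `C=CC(=O)N(C)C`. The other partner is `[CH2-:8]/[N+:1](C)=[CH:7]\C#N` in both reactions, with its methylene end C8 and its cyano-bearing carbon C7 on either side of N1. With labels on the reacting atoms, the methyl member runs `C/[N+:1]([CH2-:8])=[CH:7]/C#N.C[CH:9]=[CH2:3]>>C[N:1]1[CH2:8][C@@H:9](C)[CH2:3][C@@H:7]1C#N`. C8-C9 forms and C7-C3 forms, so the group stands directly on an atom that takes on a new bond, and C3 is the next atom along. C3-C9 and N1-C7 each drop to a single bond. In both products the ring holds N1, C8, C9, C3 and C7.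

Two questions are open. How high is the barrier in each member? And what differs on the atoms around the group at the transition state?

The energies come first. What follows is electronic energy at ωB97M-V/def2-TZVP on geometries from B3LYP-D3(BJ)/def2-SVP in the gas phase wherever nothing else is named, with each barrier counted from the separated molecules. In the calculation, from the methyl member to the dimethylcarbamoyl member the barrier in electronic energy above the separated molecules at ωB97M-V/def2-TZVP//B3LYP-D3(BJ)/def2-SVP in the gas phase goes down by 10.4 kcal/mol, from 4.7 kcal/mol to -5.7 kcal/mol.

Next come the transition states, endo in the methyl member, endo with the amide carbonyl group s-cis to the reacting C3-C9 double bond in the dimethylcarbamoyl member. Charges are IAO charges and bond orders are Wiberg bond orders in the IAO basis, at B3LYP-D3(BJ)/def2-SVP. How far have C7-C3 and C8-C9 come in each member? For the optimised structures, the transition state is early in both members, and the two members are about the same in the mean share of their change in bond order that the two forming bonds have made, the charge on C8 and the synchronicity, all at the transition state.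

The group stands on C9. What charge does that carbon carry in each member? The charge on C9 at the transition state of the dimethylcarbamoyl member, -0.24 e, is more negative than that at the transition state of the methyl member, -0.14 e. C3 is its neighbour, the alkene end that meets C7. On that atom, the charge on C3 at the transition state of the dimethylcarbamoyl member, -0.25 e, is more positive than that at the transition state of the methyl member, -0.30 e. At C7, on the partner that is common to both reactions, the charge on C7 at the transition state of the methyl member, -0.20 e, is more negative than that at the transition state of the dimethylcarbamoyl member, -0.17 e.

The step ends in the two ring products. Where does each end lie? The calculation finds that the reaction energy in electronic energy between the separate, relaxed molecules of the two sides at ωB97M-V/def2-TZVP//B3LYP-D3(BJ)/def2-SVP in the gas phase for the dimethylcarbamoyl member, -65.6 kcal/mol, is lower than that for the methyl member, -62.8 kcal/mol. A second pair of barriers comes from the geometry calculation, where the barrier in electronic energy above the separated molecules at B3LYP-D3(BJ)/def2-SVP in the gas phase for the dimethylcarbamoyl member, -9.1 kcal/mol, is lower than that for the methyl member, 1.6 kcal/mol.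

And the charge on C3, does it go along with the barrier in this pair?

In this pair the lower barrier in electronic energy above the separated molecules at ωB97M-V/def2-TZVP//B3LYP-D3(BJ)/def2-SVP in the gas phase goes with the less negative charge on C3 at the transition state.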